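Start from the structures: `COC(=O)O[C:7](/[CH:1]=[CH:5]/CCC[CH:2]=[CH2:6])=[CH2:8]>>COC(=O)O[C:7]1=[CH:1][C@@H:5]2CCC[C@@H:2]2[CH2:6][CH2:8]1`. C7 carries the methyl carbonate group through an oxygen atom and has a double bond to the methylene carbon C8. C7 is also joined to C1, and C1 is double-bonded to C5. From C5 a chain of three methylene groups runs to C2, the inner carbon of the terminal alkene C2-C6.

Which bonds must change? C5-C2 forms and C8-C6 forms. C1-C7 rises to a double bond. C5-C1 drops to a single bond, C7-C8 drops to a single bond and C2-C6 drops to a single bond. The product holds a six-membered ring fused to a five-membered ring. The step drawn here, read from left to right, is an intramolecular Diels-Alder reaction. The ring fusion at the saddle point is cis.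

What barrier should this step have? The forecaster reasoned that the terminal alkene had no electron-withdrawing group to lower the barrier. It thought the oxygen on C7 would raise reactivity somewhat. The forecaster argued that the electronic cost would lie in lost conjugation and in distorting both pi systems. Enforced overlap from the tether was thought to offset part of that cost.

How far downhill should the step go? The forecaster reasoned that exchanging two pi bonds for two sigma bonds would be strongly favourable. It expected the fused rings and the lost conjugation of the diene to temper that.

How high is the barrier in the calculation? What follows is electronic energy at ωB97M-V/def2-TZVP on geometries from B3LYP-D3(BJ)/def2-SVP in the gas phase wherever nothing else is named, with each barrier counted from the reactant at its lowest located minimum. The saddle point presents a barrier of 25.3 kcal/mol in electronic energy above the reactant at its lowest located minimum at ωB97M-V/def2-TZVP//B3LYP-D3(BJ)/def2-SVP in the gas phase. The blind forecast of 25.0 kcal/mol for the barrier in electronic energy above the reactant at its lowest located minimum at ωB97M-V/def2-TZVP//B3LYP-D3(BJ)/def2-SVP in the gas phase came out 0.3 kcal/mol too low, which counts as a hit.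

What do other levels make of the same structures? Keeping the structures of the saddle point and of the minima on both sides as B3LYP-D3(BJ)/def2-SVP gave them, the barrier in electronic energy above the reactant at its lowest located minimum in the gas phase is 20.3 kcal/mol at B3LYP-D3(BJ)/def2-SVP, 27.2 kcal/mol at B3LYP/6-31G(d), 18.5 kcal/mol at PBE0-D3(BJ)/def2-SVP, 26.6 kcal/mol at ωB97X-D/def2-TZVP and 25.3 kcal/mol at ωB97M-V/def2-TZVP. The shifts come next, one at a time. First, set against B3LYP-D3(BJ)/def2-SVP, B3LYP/6-31G(d)//B3LYP-D3(BJ)/def2-SVP raises the barrier, counted from the reactant at its lowest located minimum, by 6.9 kcal/mol, both in electronic energy in the gas phase. Second, set against B3LYP-D3(BJ)/def2-SVP, PBE0-D3(BJ)/def2-SVP//B3LYP-D3(BJ)/def2-SVP lowers the barrier, counted from the reactant at its lowest located minimum, by 1.8 kcal/mol, both in electronic energy in the gas phase. Third, set against B3LYP-D3(BJ)/def2-SVP, ωB97X-D/def2-TZVP//B3LYP-D3(BJ)/def2-SVP raises the barrier, counted from the reactant at its lowest located minimum, by 6.3 kcal/mol, both in electronic energy in the gas phase.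

What does a continuum medium do to the barrier? Going from the gas phase to a conductor-like polarizable continuum model of acetonitrile at B3LYP-D3(BJ)/def2-SVP, in electronic energy, moves the barrier, counted from the reactant at its lowest located minimum, by 0.1 kcal/mol, which counts as about the same. Likewise, going from the gas phase to the SMD (solvation model based on density) continuum model of acetonitrile at B3LYP-D3(BJ)/def2-SVP, in electronic energy, moves the barrier, counted from the reactant at its lowest located minimum, by 0.4 kcal/mol, which counts as about the same. Next, going from the gas phase to a conductor-like polarizable continuum model of toluene at B3LYP-D3(BJ)/def2-SVP, in electronic energy, moves the barrier, counted from the reactant at its lowest located minimum, by 0.0 kcal/mol, which counts as about the same. Finally, going from the gas phase to the SMD (solvation model based on density) continuum model of toluene at B3LYP-D3(BJ)/def2-SVP, in electronic energy, moves the barrier, counted from the reactant at its lowest located minimum, by 0.1 kcal/mol, which counts as about the same.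

Where does the step lead? The path ends with a -42.0 kcal/mol reaction energy in electronic energy between the minima at the two ends of the path at ωB97M-V/def2-TZVP//B3LYP-D3(BJ)/def2-SVP in the gas phase. The calculation also holds a -38.3 kcal/mol reaction energy in electronic energy between the minima at the two ends of the path at B3LYP-D3(BJ)/def2-SVP in the gas phase. The two sides show a -40.8 kcal/mol reaction energy in electronic energy between the separate, relaxed molecules of the two sides at ωB97M-V/def2-TZVP//B3LYP-D3(BJ)/def2-SVP in the gas phase. The blind forecast of -37.0 kcal/mol for the reaction energy in electronic energy between the separate, relaxed molecules of the two sides at ωB97M-V/def2-TZVP//B3LYP-D3(BJ)/def2-SVP in the gas phase came out 3.8 kcal/mol too high.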